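Here is the step on the board: `Cl[C:6]1=[CH:1][CH:4]=[CH:3]C1.c1coc([CH:8]=[O:5])n1>>Cl[C@:6]12C[C@H:3]([CH:4]=[CH:1]1)[O:5][C@H:8]2c1ncco1`. Let us read the reacting atoms before we ask about any energy. Chlorine sits on C6. C3 carries a hydrogen, and a methylene group lies next to both C6 and C3, closing a ring of five atoms. On the other molecule, C8 is the carbon of an aldehyde group, double-bonded to O5. Next to C8 stands the ring carbon between the oxygen and the nitrogen of a second ring of five atoms.

The step drawn here, read from left to right, is a hetero-Diels-Alder reaction of a diene with a heterodienophile. Two bonds form: C6-C8 and C3-O5. C6-C1 drops to a single bond, C4-C3 drops to a single bond, C8-O5 drops to a single bond, and C1-C4 rises to a double bond. In the product, C6 still carries the chlorine, and O5 links C3 to C8.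

At the saddle point the reacting atoms form a ring of six atoms, and the shape is exo. We have that saddle point and the minima on both sides optimised at B3LYP-D3(BJ)/def2-SVP in the gas phase. How high does it stand above the two separate molecules? By how much does that height differ from one level to the next? And what of the reaction energy?

The level is B3LYP-D3(BJ)/def2-SVP in the gas phase, the energies are given in electronic energy and a barrier is counted from the separated molecules, unless something else is named. We hold those geometries fixed and take single points on them. Going from B3LYP-D3(BJ)/def2-SVP to B3LYP/def2-SVP//B3LYP-D3(BJ)/def2-SVP, in electronic energy in the gas phase, raises the barrier, counted from the separated molecules, by 9.0 kcal/mol. Our other single point stands on the same geometries. Going from B3LYP-D3(BJ)/def2-SVP to ωB97X-D/def2-TZVP//B3LYP-D3(BJ)/def2-SVP, in electronic energy in the gas phase, raises the barrier, counted from the separated molecules, by 7.9 kcal/mol.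

Now for the heights themselves, starting from the level of the optimisation and keeping our order. In the calculation, the barrier in electronic energy above the separated molecules in the gas phase, always with the saddle point and the minima on both sides as optimised at B3LYP-D3(BJ)/def2-SVP, comes to 14.6 kcal/mol at B3LYP-D3(BJ)/def2-SVP, 23.6 kcal/mol at B3LYP/def2-SVP and 22.5 kcal/mol at ωB97X-D/def2-TZVP.

We turn to the two ends of the path. For the reaction as a whole, the calculation arrives at a reaction energy that comes to -9.3 kcal/mol between the separate, relaxed molecules of the two sides, in electronic energy at B3LYP-D3(BJ)/def2-SVP in the gas phase. Next in our row stands a reaction energy that comes to -1.1 kcal/mol between the separate, relaxed molecules of the two sides, in electronic energy at B3LYP/def2-SVP//B3LYP-D3(BJ)/def2-SVP in the gas phase. The row closes with a reaction energy that comes to -8.2 kcal/mol between the separate, relaxed molecules of the two sides, in electronic energy at ωB97X-D/def2-TZVP//B3LYP-D3(BJ)/def2-SVP in the gas phase.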